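`COC(=O)[C:1]1=[C:3](F)[C:5](=[O:10])[C:2](=[O:8])[O:6]1`

Start with what you can read straight off the drawing. You have a five-membered ring made of C1, C3, C5, C2 and O6. C1 carries the methyl ester group and is double-bonded to C3, and C3 carries the fluorine. C5 and C2 are neighbouring carbonyl carbons, with O10 on C5 and O8 on C2. O6 closes the ring between C2 and C1. Here is the reaction as drawn: `COC(=O)[C:1]1=[C:3](F)[C:5](=[O:10])[C:2](=[O:8])[O:6]1>>COC(=O)[C:1]([C:3](F)=[C:5]=[O:10])=[O:6].[C-:2]#[O+:8]`. As drawn, from left to right, this step is a loss of carbon monoxide from a furan-2,3-dione to an alpha-oxoketene.

What has to happen to the ring? Two bonds break, O6-C2 and C2-C5, and C2 leaves with O8 as carbon monoxide, with C2-O8 rising to a triple bond. In the remaining fragment, O6-C1 rises to a double bond, C5-C3 rises to a double bond, and C3-C1 drops to a single bond.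

Which bond goes first? From the structures one would expect O6-C2 to give way first. The forecaster reasoned that stretching it would push electron density onto O6 and into the chain from C1 to O10, and that the ester group and the fluorine would stabilise that density. The forecaster argued that breaking C2-C5 first would place charge on C5 with no comparable stabilisation. It reasoned that the second cleavage would come with no intervening minimum, so that a single stage should pass through one transition state. The forecaster expected that transition state to be late, with the ring open and C2-C5 stretched but not yet gone. For the height, the forecaster reasoned that rupturing two bonds at one ring carbon would be costly, and that the ester group and the fluorine should lower the barrier somewhat.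

Now to the path itself: energies are given in electronic energy at B3LYP-D3(BJ)/def2-SVP in the gas phase, unless something else is named, and a barrier is counted from the minimum at the reactant end of the path. Bond orders are Wiberg bond orders in the IAO basis and charges are IAO charges. Keep your eye on O6-C2 and C2-C5. 24% into the stretch of the path in which the bonds change, the electronic energy at B3LYP-D3(BJ)/def2-SVP in the gas phase stands at 24.3 kcal/mol above the minimum at the reactant end of the path; O6-C2 is 1.86 Å long (bond order 0.46), C2-C5 is 1.70 Å long (0.74).

Do these two bonds change at once, or one after the other? The blind forecast that O6-C2 would change before C2-C5 along the path holds: along the path C2-C5 lags behind O6-C2. The forecast that the path would run in one stage holds: along the path the bonds change in one stage.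

Where does the transition state lie? The transition state lies at 54% of the stretch of the path in which the bonds change. The blind forecast that the transition state would be late holds: the two breaking bonds have made 72% of their change in bond order at the transition state, on average: by that measure (under 40% early, over 60% late) it is late; where it lies on the way, in per cent of the stretch, is another measure.

How high is the climb? The calculation gives a 31.1 kcal/mol barrier in electronic energy above the minimum at the reactant end of the path at ωB97M-V/def2-TZVP//B3LYP-D3(BJ)/def2-SVP in the gas phase. Beside it stands a 32.3 kcal/mol barrier in electronic energy above the minimum at the reactant end of the path at B3LYP-D3(BJ)/def2-SVP in the gas phase. The blind forecast of 31.0 kcal/mol for the barrier in electronic energy above the minimum at the reactant end of the path at B3LYP-D3(BJ)/def2-SVP in the gas phase lies 1.3 kcal/mol under the calculated value and counts as a hit.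

Now read O6-C2 and C2-C5 again on the far side of the transition state. 98% into the stretch of the path in which the bonds change, the electronic energy at B3LYP-D3(BJ)/def2-SVP in the gas phase stands at 30.0 kcal/mol above the minimum at the reactant end of the path; O6-C2 is 2.52 Å long (bond order 0.06), C2-C5 is 2.70 Å long (0.06). At 98% of that stretch the path is not yet at its end: the energy there lies 3.4 kcal/mol above the minimum at the product end of the path. The step carries a 26.6 kcal/mol reaction energy in electronic energy between the minima at the two ends of the path at B3LYP-D3(BJ)/def2-SVP in the gas phase.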